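`FC(F)(F)[C:1]#[N+:3][O-:7].c1coc([C:5]#[N:4])n1>>FC(F)(F)[c:1]1[n:3][o:7][c:5](-c2ncco2)[n:4]1`

`FC(F)(F)[C:1]#[N+:3][O-:7].COC[C:5]#[N:4]>>COC[c:5]1[o:7][n:3][c:1](C(F)(F)F)[n:4]1`

Read from left to right, both reactions drawn here are of one class: each is a 1,3-dipolar cycloaddition of a nitrile oxide to a cyano group.

The single change between the two structures is the group on C5, the carbon of the cyano group: the oxazol-2-yl member carries an oxazole ring there, and the methoxymethyl member carries an open chain. In the oxazol-2-yl member, C5 is bonded to the ring carbon that stands between the oxygen and the nitrogen of that five-membered ring. In the methoxymethyl member, C5 is bonded to a methylene carbon, and this carbon bears the methoxy oxygen. The other partner is one and the same molecule in both members: a nitrile oxide, with C1 triply bonded to N3, N3 bonded to O7, and a trifluoromethyl group on C1. N3 carries the formal positive charge and O7 the formal negative charge. Two bonds form in each reaction: C1-N4 and O7-C5. None breaks. C1-N3 and N4-C5, triple bonds in the reactants, are ring bonds in the products. C5 gains a bond to O7, so the changed group sits directly on a reacting atom. Each product is an oxadiazole, a five-membered ring running C1, N3, O7, C5, N4, with the trifluoromethyl group on C1 and the oxazol-2-yl or methoxymethyl group on C5.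

Every barrier below is an electronic energy at B3LYP-D3(BJ)/def2-SVP; a barrier means, for both members, the height above the separated molecules; a gap is called only where it is larger than 1.0 kcal/mol; the energies in both media rest on the geometries optimised in the gas phase.

In the gas phase the barrier is 11.0 kcal/mol for the oxazol-2-yl member and 8.9 kcal/mol for the methoxymethyl member; the gap is 2.1 kcal/mol, and the lower barrier is the methoxymethyl member's.

The oxazol-2-yl member comes to a barrier of 12.3 kcal/mol in a conductor-like polarizable continuum model of toluene, the methoxymethyl member to one of 10.7 kcal/mol; the gap is 1.6 kcal/mol, and the lower barrier is the methoxymethyl member's.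

Going from the gas phase to the conductor-like model of toluene, the barrier of the oxazol-2-yl member moves by +1.3 kcal/mol, that of the methoxymethyl member by +1.8 kcal/mol: the gap (the methoxymethyl member's barrier less the oxazol-2-yl member's) goes from -2.1 kcal/mol to -1.6 kcal/mol and so moves by 0.5 kcal/mol.

Over 60 counted pairs, made of 45 reactions of this class, a barrier's move has a median size of 2.1 kcal/mol, a gap's move one of 0.1 kcal/mol, and eight of ten gaps move by no more than 0.4 kcal/mol; counted over the 44 pairs whose gap is called in the gas phase: the same order in the conductor-like model of toluene in 42, the other order in none, too close to call in 2; this pair is one of those counted.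

With a further pair of the class in view, the gap in the conductor-like model of toluene is estimated as the gap in the gas phase, plus or minus 0.4 kcal/mol in eight cases of ten; against a gap's 0.1 kcal/mol, a barrier's own median move is 2.1 kcal/mol: twice as much or more; these numbers are on the change of medium alone, not on how true the continuum model is.

Worked on this pair: a move of 0.5 kcal/mol, beyond the 0.4 kcal/mol that eight of ten keep; the methoxymethyl member has the lower barrier in the gas phase and in the conductor-like model of toluene alike: the order holds.

How often such an estimate holds was counted on some computed cases of the class; for further cases it may hold less often.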